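Student: What happens along the path when these two molecules join, and how high is the barrier?

Tutor: Let us begin with the drawing and read it slowly: `[CH:2]#[N+:8][NH-:6].C[C:3](c1ccc(OC(F)(F)F)cc1)=[S:4]>>C[C@:3]1(c2ccc(OC(F)(F)F)cc2)[NH:6][N:8]=[CH:2][S:4]1`. The first partner is `[CH:2]#[N+:8][NH-:6]`, a chain of three heavy atoms. At one end sits C2, which carries one hydrogen and a triple bond to N8. N8 stands in the middle, carries the positive charge and has no hydrogen. At the other end sits N6, which carries one hydrogen and the negative charge. The second partner is `C[C:3](=[S:4])c1ccc(OC(F)(F)F)cc1`. Its C3 bears a methyl group and a benzene ring, and that ring holds a trifluoromethoxy group opposite the point of attachment. C3 is also doubly bonded to S4, and S4 has no other neighbour.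

As drawn, from left to right, this step is a 1,3-dipolar cycloaddition of a nitrile imine to a thiocarbonyl group.

Now compare the two sides. The product is `C[C@:3]1(c2ccc(OC(F)(F)F)cc2)[NH:6][N:8]=[CH:2][S:4]1`, a ring of five atoms: C3, N6, N8, C2 and S4. Two bonds form, C2-S4 and N6-C3. S4-C3 drops to a single bond, and C2-N8 is drawn as a double bond in the product. Both formal charges are gone from the drawing, and C3 now carries four different neighbours: the methyl group, the benzene ring, N6 and S4.

That much comes from the structures alone, and the rest comes from the calculation. Barriers are counted from the complex of the two partners; unless something else is named they are given in electronic energy, in the gas phase, at B3LYP-D3(BJ)/def2-SVP. Throughout, the bond orders are of Wiberg's kind, in the IAO basis.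

How far apart do C2 and S4 stand, and N6 and C3, near the beginning of the stretch? At 1% of the stretch of the path in which the bonds change the electronic energy at B3LYP-D3(BJ)/def2-SVP in the gas phase is 0.7 kcal/mol above the complex of the two partners, with C2-S4 at 2.88 Å (bond order 0.09), N6-C3 at 2.76 Å (0.07).

Where does the transition state lie? The transition state lies at 25% of the stretch of the path in which the bonds change.

How high does it stand? The calculation gives a barrier of 1.6 kcal/mol in electronic energy above the complex of the two partners at B3LYP-D3(BJ)/def2-SVP in the gas phase. Right beside it stands a barrier of 3.1 kcal/mol in electronic energy above the complex of the two partners at ωB97M-V/def2-TZVP//B3LYP-D3(BJ)/def2-SVP in the gas phase.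

How far have the bond changes come at the transition state? Judged by how far the bond changes have come at the transition state, 17% on average (under 40% early, over 60% late), the transition state is early; the per cent of the stretch says where it lies on the way, which is another measure. The path runs in one stage.

Look once more at C2-S4 and N6-C3. At 99% of the stretch of the path in which the bonds change the electronic energy at B3LYP-D3(BJ)/def2-SVP in the gas phase is 44.6 kcal/mol below the complex of the two partners, with C2-S4 at 1.82 Å (bond order 1.02), N6-C3 at 1.58 Å (0.90). The point at 99% of that stretch is not the path's end: its energy stands 4.7 kcal/mol above the minimum at the product end of the path. The whole step has a reaction energy in electronic energy between the minima at the two ends of the path at B3LYP-D3(BJ)/def2-SVP in the gas phase that comes to -49.3 kcal/mol.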